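`Clc1cc[n:1]cc1.C[N+:3](C)(C)[CH3:5]`

Start with what you can see on the two partners. The first partner is a six-membered ring with one nitrogen in it and a chlorine on the ring carbon across from that nitrogen. Its ring nitrogen, N1, bears no group beyond its two ring neighbours, and it carries no formal charge. The second partner is a single nitrogen, N3, with four methyl groups on it and a formal positive charge. One of those four methyl groups is C5, and that is the group to watch.

Here is the reaction as drawn: `Clc1cc[n:1]cc1.C[N+:3](C)(C)[CH3:5]>>Clc1cc[n+:1]([CH3:5])cc1.C[N:3](C)C`. As drawn, from left to right, this step is a bimolecular transfer of an alkyl group from an onium salt to an azine.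

What has to change? N1-C5 forms and C5-N3 breaks, and the formal positive charge ends up on N1. The ring keeps its chlorine, and N3 keeps its other three methyl groups.

Now two questions for you. How high is the barrier of this step? And when somebody quotes that barrier, which number do they mean?

Before any number, fix the convention: what follows is electronic energy at ωB97M-V/def2-TZVP on geometries from B3LYP-D3(BJ)/ma-def2-SVP (with p functions on hydrogen) in a conductor-like polarizable continuum model of acetonitrile wherever nothing else is named, with each barrier counted from the complex of the two partners; the geometries were optimised in that medium too. For this saddle point, the calculation gives a 34.6 kcal/mol barrier in electronic energy above the complex of the two partners at ωB97M-V/def2-TZVP//B3LYP-D3(BJ)/ma-def2-SVP (with p functions on hydrogen) in a conductor-like polarizable continuum model of acetonitrile.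

What happens when you leave the bare electronic energy? With the zero-point energy taken in, you have a 32.8 kcal/mol barrier in electronic energy with zero-point energy above the complex of the two partners at ωB97M-V/def2-TZVP//B3LYP-D3(BJ)/ma-def2-SVP (with p functions on hydrogen) in a conductor-like polarizable continuum model of acetonitrile. Enthalpy is next, and there you find a 32.5 kcal/mol barrier in enthalpy above the complex of the two partners at ωB97M-V/def2-TZVP//B3LYP-D3(BJ)/ma-def2-SVP (with p functions on hydrogen) in a conductor-like polarizable continuum model of acetonitrile. Free energy comes after that, with a 35.0 kcal/mol barrier in free energy (harmonic, 1 atm) above the complex of the two partners at ωB97M-V/def2-TZVP//B3LYP-D3(BJ)/ma-def2-SVP (with p functions on hydrogen) in a conductor-like polarizable continuum model of acetonitrile. And the low modes? Their treatment brings a 33.6 kcal/mol barrier in free energy (low modes after Grimme, 1 atm) above the complex of the two partners at ωB97M-V/def2-TZVP//B3LYP-D3(BJ)/ma-def2-SVP (with p functions on hydrogen) in a conductor-like polarizable continuum model of acetonitrile.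

Now the standard state. A standard state is the reference concentration or pressure at which each dissolved species is taken to stand when its free energy is quoted. On the other standard state, you read a 35.0 kcal/mol barrier in free energy (harmonic, 1 M) above the complex of the two partners at ωB97M-V/def2-TZVP//B3LYP-D3(BJ)/ma-def2-SVP (with p functions on hydrogen) in a conductor-like polarizable continuum model of acetonitrile, and also a 33.6 kcal/mol barrier in free energy (low modes after Grimme, 1 M) above the complex of the two partners at ωB97M-V/def2-TZVP//B3LYP-D3(BJ)/ma-def2-SVP (with p functions on hydrogen) in a conductor-like polarizable continuum model of acetonitrile.

And the level of theory? On the geometries optimised at B3LYP-D3(BJ)/ma-def2-SVP (with p functions on hydrogen), the saddle point's and those of the minima on both sides, the barrier in electronic energy above the complex of the two partners in a conductor-like polarizable continuum model of acetonitrile comes to 30.2 kcal/mol at B3LYP-D3(BJ)/ma-def2-SVP (with p functions on hydrogen), 30.3 kcal/mol at B3LYP-D3(BJ)/def2-TZVP, 35.2 kcal/mol at M06-2X/def2-TZVP and 34.6 kcal/mol at ωB97M-V/def2-TZVP.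

Where does the step lead? The path has an 11.5 kcal/mol reaction energy in electronic energy between the minima at the two ends of the path at ωB97M-V/def2-TZVP//B3LYP-D3(BJ)/ma-def2-SVP (with p functions on hydrogen) in a conductor-like polarizable continuum model of acetonitrile. The geometry's own level gives a 9.2 kcal/mol reaction energy in electronic energy between the minima at the two ends of the path at B3LYP-D3(BJ)/ma-def2-SVP (with p functions on hydrogen) in a conductor-like polarizable continuum model of acetonitrile.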